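The bonds to be made in `C[c:5]1o[c:6](C)[cH:3][cH:9]1.c1coc(C[CH:1]=[O:8])n1>>C[C@:5]12O[C@:6](C)([CH:3]=[CH:9]1)[O:8][C@@H:1]2Cc1ncco1` are C5-C1 and C6-O8. As drawn, no bond is broken outright. C1-O8, the carbonyl bond of the aldehyde, drops to a single bond. In the five-membered ring of the other partner, C5-C9 and C3-C6 drop to single bonds, while C9-C3 rises to a double bond. C5 and C6 each carry a methyl group and flank the ring oxygen, which stays bonded to both and becomes a bridge in the product. C1 keeps its methylene link to the second five-membered ring, the one holding oxygen and nitrogen.

The step drawn here, read from left to right, is a hetero-Diels-Alder reaction of a diene with a heterodienophile.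

The saddle point and the minima on both sides were optimised at B3LYP-D3(BJ)/def2-SVP in the gas phase, and every other level here is a single point on those structures. At the saddle point, the reacting atoms C5, C9, C3, C6, O8 and C1 form a ring of six atoms, and its shape is endo. How high is the barrier at the level of the optimisation, and what value does each other level assign to this saddle point? What follows is electronic energy at B3LYP-D3(BJ)/def2-SVP in the gas phase, with each barrier counted from the separated molecules, wherever nothing else is named. On that footing, the calculation arrives at a barrier of 16.9 kcal/mol at B3LYP-D3(BJ)/def2-SVP in the gas phase, in electronic energy, above the separated molecules. The first single point supplies a barrier of 17.0 kcal/mol at M06-2X/6-31G(d)//B3LYP-D3(BJ)/def2-SVP in the gas phase, in electronic energy, above the separated molecules. The second brings a barrier of 13.4 kcal/mol at PBE0-D3(BJ)/def2-SVP//B3LYP-D3(BJ)/def2-SVP in the gas phase, in electronic energy, above the separated molecules. The third brings a barrier of 21.7 kcal/mol at ωB97X-D/def2-TZVP//B3LYP-D3(BJ)/def2-SVP in the gas phase, in electronic energy, above the separated molecules.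

Now the balance between the two sides of the step. The level of the optimisation yields a 0.6 kcal/mol reaction energy at B3LYP-D3(BJ)/def2-SVP in the gas phase, in electronic energy, between the separate, relaxed molecules of the two sides. The single points, in the same sequence, yield a -7.0 kcal/mol reaction energy at M06-2X/6-31G(d)//B3LYP-D3(BJ)/def2-SVP in the gas phase, in electronic energy, between the separate, relaxed molecules of the two sides, then a -6.6 kcal/mol reaction energy at PBE0-D3(BJ)/def2-SVP//B3LYP-D3(BJ)/def2-SVP in the gas phase, in electronic energy, between the separate, relaxed molecules of the two sides. The third of them yields a -0.2 kcal/mol reaction energy at ωB97X-D/def2-TZVP//B3LYP-D3(BJ)/def2-SVP in the gas phase, in electronic energy, between the separate, relaxed molecules of the two sides.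

What separates each barrier from the value at the level of the optimisation? Taking the levels in the same sequence, from B3LYP-D3(BJ)/def2-SVP to M06-2X/6-31G(d)//B3LYP-D3(BJ)/def2-SVP the barrier, counted from the separated molecules, moves by 0.1 kcal/mol: the two values count as about the same; both barriers are in electronic energy in the gas phase. Next, from B3LYP-D3(BJ)/def2-SVP to PBE0-D3(BJ)/def2-SVP//B3LYP-D3(BJ)/def2-SVP the barrier, counted from the separated molecules, falls by 3.5 kcal/mol; both barriers are in electronic energy in the gas phase. Finally, from B3LYP-D3(BJ)/def2-SVP to ωB97X-D/def2-TZVP//B3LYP-D3(BJ)/def2-SVP the barrier, counted from the separated molecules, rises by 4.8 kcal/mol; both barriers are in electronic energy in the gas phase.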